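`c1ccc(O/[CH:5]=[CH:8]/[CH:7]=[CH2:4])cc1.C[C:2]#[C:9]C#N`

What happens to the barrier and the transition state of this ring closure when the group on C5 is a phenoxy group in one member and a methyl group in the other?

The phenoxy member is drawn as `c1ccc(O/[CH:5]=[CH:8]/[CH:7]=[CH2:4])cc1.C[C:2]#[C:9]C#N>>C[C:2]1=[C:9](C#N)[CH2:4][CH:7]=[CH:8][C@H:5]1Oc1ccccc1`. Its diene is `[CH2:4]=[CH:7]/[CH:8]=[CH:5]/Oc1ccccc1`. The methyl member has the diene `[CH2:4]=[CH:7]/[CH:8]=[CH:5]/C`, and both dienes meet the same alkyne, `C[C:2]#[C:9]C#N`. Reading the drawing, the methylene end C4 bonds to C9, C5 bonds to C2, and a ring of six atoms closes in the product. C4-C7 and C8-C5 drop to a single bond, C2-C9 drops from a triple to a double bond, and C7-C8 rises to a double bond. The one difference is the group on C5, and C5 is itself an atom that gains a bond: the change sits directly on a reacting atom. Does the barrier change, and in which direction? Does the new bond at C5 keep pace with the new bond at C4?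

The energy comes first. Here the level is ωB97M-V/def2-TZVP//B3LYP-D3(BJ)/def2-SVP in the gas phase, energies are told in electronic energy and a barrier is measured from the separated molecules, save where something else is named. From the methyl member to the phenoxy member the barrier in electronic energy above the separated molecules at ωB97M-V/def2-TZVP//B3LYP-D3(BJ)/def2-SVP in the gas phase goes down by 2.2 kcal/mol, from 23.6 kcal/mol to 21.4 kcal/mol.

Now to the transition state of each member. The group stands on C5. The bond to ask about next is C5-C2, and beside it stands C4-C9, the other new bond. In the optimised structure of the methyl member, C4-C9 at the transition state of the methyl member, 2.31 Å, and C5-C2, 2.32 Å, are about the same. Turning to the phenoxy group, C4-C9 at the transition state of the phenoxy member, 2.30 Å, and C5-C2, 2.30 Å, are about the same.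

To speak of progress along a bond, the bond orders are of Wiberg's kind, in the IAO basis, at B3LYP-D3(BJ)/def2-SVP. Which of the two new bonds has come further? C5-C2 and C4-C9 are about equally far along at the transition state of the methyl member, and at the transition state of the phenoxy member, C5-C2 and C4-C9 are about equally far along. Where on the path does the saddle point lie? The transition state is early in both members. Member against member, the two members are about the same in the C4-C9 distance, the C5-C2 distance, the mean share of their change in bond order that the two forming bonds have made and the synchronicity, all at the transition state.

Where does the step end? The methyl member has a reaction energy for the methyl member of -62.0 kcal/mol in electronic energy between the separate, relaxed molecules of the two sides at ωB97M-V/def2-TZVP//B3LYP-D3(BJ)/def2-SVP in the gas phase. The phenoxy member comes to a reaction energy for the phenoxy member of -61.0 kcal/mol in electronic energy between the separate, relaxed molecules of the two sides at ωB97M-V/def2-TZVP//B3LYP-D3(BJ)/def2-SVP in the gas phase.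

Read on the geometry's own energies, the barrier in electronic energy above the separated molecules at B3LYP-D3(BJ)/def2-SVP in the gas phase for the methyl member, 18.7 kcal/mol, is higher than that for the phenoxy member, 15.9 kcal/mol.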